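On the left of `O=[C:7]=[CH:5]Br.CCC[CH:6]=[O:1]>>CCC[C@@H:6]1[C@@H:5](Br)[C:7](=O)[O:1]1`, a bromine and a hydrogen sit on C5, the end carbon of the ketene, and a propyl chain and a hydrogen sit on C6, the carbonyl carbon of the aldehyde.

The step drawn here, read from left to right, is a [2+2] cycloaddition of a ketene with a carbonyl compound to a beta-lactone.

The ketene `O=[C:7]=[CH:5]Br` is bromoketene: an oxygen is double-bonded to C7, and C7 is double-bonded to C5, with the bromine on C5. C7 bears no hydrogen and no other group. The aldehyde `CCC[CH:6]=[O:1]` is butanal: C6 is double-bonded to O1 and carries the unbranched propyl chain and one hydrogen. The propyl chain stands unchanged on both sides of the arrow.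

Four atoms carry the changes: C5 and C7 from the ketene, C6 and O1 from the aldehyde. Two bonds form. C5-C6 is a new carbon-carbon bond, and C7-O1 is a new carbon-oxygen bond. C5-C7 drops to a single bond, and C6-O1 drops to a single bond. The oxygen on C7 stays double-bonded to it.

The product `CCC[C@@H:6]1[C@@H:5](Br)[C:7](=O)[O:1]1` has a new four-membered ring made of O1, C7, C5 and C6. C7 is now the ring's carbonyl carbon and is bonded to O1. C5 now bears the bromine, its hydrogen, C6 and C7, and C6 bears the propyl chain, its hydrogen, O1 and C5. Both C5 and C6 are stereocentres, and the drawing gives each a defined configuration.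

The geometries come from B3LYP-D3(BJ)/def2-SVP; the barriers, electronic energies in the gas phase, count from the separated molecules.

+4.2 kcal/mol: by so much this step's barrier moves from B3LYP-D3(BJ)/def2-SVP, 14.5 kcal/mol, to ωB97M-V/def2-TZVP, 18.7 kcal/mol.

Eight of ten of the 357 steps of its class computed alike show a move between +3.5 kcal/mol and +6.6 kcal/mol, with a median of +4.8 kcal/mol: this step lies inside that span.

For a next step of this class computed alike: add the class's median to the barrier at B3LYP-D3(BJ)/def2-SVP and allow for 1.8 kcal/mol: so near the sum came to the barrier at ωB97M-V/def2-TZVP in eight of ten or more of these steps.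

Held against this step: the sum, 19.3 kcal/mol, lies 0.6 kcal/mol from the barrier at ωB97M-V/def2-TZVP, 18.7 kcal/mol: inside the allowance.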